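Which bonds have to be made, and which have to change, in `Fc1ccc([C:5]#[N+:6][S-:2])cc1.CS[CH:4]=[CH2:7]>>CS[C@H:4]1[S:2][N:6]=[C:5](c2ccc(F)cc2)[CH2:7]1`?

As drawn, from left to right, this step is a 1,3-dipolar cycloaddition of a nitrile sulfide to an alkene.

Two bonds form, C5-C7 and S2-C4, and no bond breaks outright. Two existing bonds change as drawn. C7-C4 drops to a single bond. C5-N6, drawn as a triple bond in the nitrile sulfide, stands as a double bond in the product.

Now look at what sits at each of these atoms. The nitrile sulfide is a linear run of three atoms as drawn: C5, N6 and S2. N6 carries a formal positive charge and S2 a formal negative charge. C5 bears a para-fluorophenyl group, and S2 is the open end of the chain, bonded to N6 alone. The alkene has two different ends. C4 bears one hydrogen and a methylthio group, attached through its sulfur. C7 is a methylene end with two hydrogens and no other substituent.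

The labels pair the two ends of the chain with the two alkene carbons: C5 meets the methylene end C7, and S2 meets C4, the carbon with the methylthio group. N6 stays joined to S2 throughout and forms no new bond of its own.

What is new in the product is a five-membered ring, running S2, N6, C5, C7, C4 and back to S2, with no formal charge anywhere. C4 is now a stereocentre drawn in one configuration, bearing two sulfur atoms, and C5 keeps its para-fluorophenyl group.

Counted from the complex of the two partners: electronic energies, gas phase, geometries from B3LYP-D3(BJ)/def2-SVP throughout. The two molecules first bind to a complex that lies 3.1 kcal/mol below them at B3LYP/def2-SVP; from the separated molecules the saddle point stands at 10.3 kcal/mol: the barriers here count from the complex, where the climb starts. The depth of the complex is no sharp number here: in a double-zeta basis close partners borrow each other's basis functions, and that lowers both the complex and the transition state by a few kcal/mol against the separated molecules. The barrier of this step: 13.4 kcal/mol at B3LYP/def2-SVP; 11.8 kcal/mol at B3LYP-D3(BJ)/def2-SVP; the move, -1.6 kcal/mol. The class's own record, 667 steps computed alike: a median move of -2.7 kcal/mol, eight of ten from -3.8 kcal/mol to -1.2 kcal/mol: this step lies inside that span. A next step of this class computed alike: its barrier at B3LYP/def2-SVP plus the class's median, give or take 1.5 kcal/mol, is what to expect at B3LYP-D3(BJ)/def2-SVP: it held in eight of ten or more of these steps. For this step the sum is 10.7 kcal/mol and the barrier at B3LYP-D3(BJ)/def2-SVP 11.8 kcal/mol: 1.1 kcal/mol apart, within the allowance; with nothing added the two barriers lie 1.6 kcal/mol apart; this step is one of the 667 steps counted.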